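Bonds to sort out in `C/[N:1]=[C:8](\C(F)(F)F)[O:7][c:9]1ccc(Cl)cc1>>C[N:1]([C:8](C(F)(F)F)=[O:7])[c:9]1ccc(Cl)cc1`: C9-N1 is the one to make, C9-O7 the one to break.

As drawn, from left to right, this step is a Chapman rearrangement.

The left side is one molecule, an imidate, with a para-chlorophenyl group on oxygen and a methyl group on nitrogen. In it, O7 links C8 to the ring carbon C9. N1 is an imine nitrogen, tied to C8 by a double bond. C8 also bears a trifluoromethyl group. C9 belongs to a benzene ring of six carbons and stands opposite the ring carbon that bears chlorine. The right side is one molecule too, an isomer of the left side: a tertiary amide of trifluoroacetic acid, with C8 as its carbonyl carbon and N1 as its nitrogen.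

C9-N1 is the new bond, the one that puts the ring on nitrogen. C9-O7 is lost, and O7 ends up bonded to C8 alone. O7-C8 rises to a double bond, the carbonyl of the amide. C8-N1 drops to a single bond. C8 lies between O7 and N1 in the chain O7-C8-N1, so the ring carbon C9 passes from one end of that chain to the other, across a single intervening atom. N1 has two bonded neighbours on the left and three on the right.

Throughout this class one molecule becomes another; the level is B3LYP-D3(BJ)/def2-SVP in the gas phase, for geometries and harmonic frequencies too; both reaction energies are taken between the reactant and the product, each at its lowest located minimum, the reactant side's energy being taken off the product side's; free energies are for ideal gases at 298.15 K, each species at 1 atm. A correction of +1.4 kcal/mol leads from this step's reaction energy of -21.5 kcal/mol in electronic energy to -20.1 kcal/mol in free energy. By itself the entropy term is +1.0 kcal/mol: no molecule is gained or lost, so little free motion is traded for vibration or back; beside the entropy term stands +0.4 kcal/mol of zero-point energy and thermal enthalpy. Taking every class together, over 14,077 computed steps in which one molecule becomes another, none larger than 26 non-hydrogen atoms, around a median of 0.0 kcal/mol, four in five of the corrections lie from -1.7 kcal/mol to +2.8 kcal/mol; without a class to go by, the estimate is the electronic reaction energy itself, give or take 2.8 kcal/mol. Counting this class alone, 151 steps give a median correction of +1.0 kcal/mol, four in five between +0.4 kcal/mol and +1.9 kcal/mol; the step told here stands inside that range. The class's rule gives a further step's reaction energy in free energy as its electronic reaction energy plus 1.0 kcal/mol, give or take 0.9 kcal/mol (how far that range reaches from its median); what the margin covers is the correction's spread, not the error of a reaction energy. This step by the coarser rule: -21.5 kcal/mol unchanged, against -20.1 kcal/mol from the calculation, a gap of 1.4 kcal/mol, inside that rule's margin of 2.8 kcal/mol. The class's rule on this step: -21.5 kcal/mol plus 1.0 kcal/mol gives -20.5 kcal/mol, 0.4 kcal/mol from the computed -20.1 kcal/mol, inside the class's margin of 0.9 kcal/mol; on this step the class's rule is the closer of the two.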